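Here is my step: `O=C1CC[N+:7](=[CH2:8])[N-:1]1.N#CC[C:3]#[CH:2]>>N#CC[C:3]1=[CH:2][N:1]2C(=O)CC[N:7]2[CH2:8]1`.

Which bonds have to be made and broken? Two bonds form: C8-C3 and N1-C2. No bond breaks outright. C8-N7 drops to a single bond, and C3-C2 drops to a double bond.

The step drawn here, read from left to right, is a 1,3-dipolar cycloaddition of an azomethine imine to an alkyne.

I read the left partner now. It is a five-membered ring of N1, N7, two methylene carbons and a carbonyl carbon. N1 bears the formal minus charge and is bonded to the carbonyl carbon. N7 bears the formal plus charge and carries the methylene end C8 outside the ring. The right partner is an alkyne. C2 carries the hydrogen, and C3 carries a methylene group with the cyano group on it. The cyano group stays as drawn.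

Now I join the ends. C8 goes to C3, and N1 goes to C2. The formal charges are gone in the product. The new ring holds C3, C2, N1, N7 and C8, five atoms, and it shares the nitrogen-nitrogen bond with the old ring.

The saddle point and the minima on both sides were optimised at B3LYP-D3(BJ)/def2-SVP, and every other level here is a single point on those structures. How high is this saddle point at each level? How far does the number differ from one level to the next? What does each level give for the whole step?

Unless something else is named, barriers are counted from the separated molecules and given in electronic energy, in the gas phase, at B3LYP-D3(BJ)/def2-SVP.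

I take the shifts now, beginning with one functional under two basis sets. Going from B3LYP-D3(BJ)/def2-SVP to M06-2X/6-311+G(d,p)//B3LYP-D3(BJ)/def2-SVP, in electronic energy in the gas phase, raises the barrier, counted from the separated molecules, by 3.0 kcal/mol. I keep that functional and change the basis set: going from B3LYP-D3(BJ)/def2-SVP to M06-2X/def2-TZVP//B3LYP-D3(BJ)/def2-SVP, in electronic energy in the gas phase, raises the barrier, counted from the separated molecules, by 5.1 kcal/mol. Now a different functional on that same basis set: going from B3LYP-D3(BJ)/def2-SVP to PBE0-D3(BJ)/def2-TZVP//B3LYP-D3(BJ)/def2-SVP, in electronic energy in the gas phase, raises the barrier, counted from the separated molecules, by 1.8 kcal/mol. The last name on my way has that basis set too: going from B3LYP-D3(BJ)/def2-SVP to ωB97M-V/def2-TZVP//B3LYP-D3(BJ)/def2-SVP, in electronic energy in the gas phase, raises the barrier, counted from the separated molecules, by 4.1 kcal/mol.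

Now the barriers themselves, in the same order. One set of structures, the saddle point and the minima on both sides as optimised at B3LYP-D3(BJ)/def2-SVP, gives a barrier in electronic energy above the separated molecules in the gas phase of 3.9 kcal/mol at B3LYP-D3(BJ)/def2-SVP, 6.9 kcal/mol at M06-2X/6-311+G(d,p), 9.0 kcal/mol at M06-2X/def2-TZVP, 5.7 kcal/mol at PBE0-D3(BJ)/def2-TZVP and 8.0 kcal/mol at ωB97M-V/def2-TZVP.

I turn to the step as a whole and keep the order of levels. I begin with a reaction energy that comes to -63.4 kcal/mol in electronic energy between the separate, relaxed molecules of the two sides at B3LYP-D3(BJ)/def2-SVP in the gas phase. Then comes a reaction energy that comes to -59.6 kcal/mol in electronic energy between the separate, relaxed molecules of the two sides at M06-2X/6-311+G(d,p)//B3LYP-D3(BJ)/def2-SVP in the gas phase. The other basis set brings a reaction energy that comes to -57.8 kcal/mol in electronic energy between the separate, relaxed molecules of the two sides at M06-2X/def2-TZVP//B3LYP-D3(BJ)/def2-SVP in the gas phase. Next I write down a reaction energy that comes to -65.0 kcal/mol in electronic energy between the separate, relaxed molecules of the two sides at PBE0-D3(BJ)/def2-TZVP//B3LYP-D3(BJ)/def2-SVP in the gas phase. I close with a reaction energy that comes to -61.2 kcal/mol in electronic energy between the separate, relaxed molecules of the two sides at ωB97M-V/def2-TZVP//B3LYP-D3(BJ)/def2-SVP in the gas phase.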